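Start with what sits on and next to the reacting atoms, as the drawing has it: `CC(=O)c1ccc([C:6]2=[C:9](C)[CH2:3][N:1]=[N:4][CH2:2]2)cc1>>CC(=O)c1ccc([C:6]([C:9](C)=[CH2:3])=[CH2:2])cc1.[N:1]#[N:4]`. As drawn, from left to right, this step is a retro-Diels-Alder loss of dinitrogen from a 3,6-dihydropyridazine to a diene.

What do you find on the reacting atoms? C3 and C2 are methylene carbons, each with two hydrogens and each bonded to one nitrogen: C3 to N1, C2 to N4. N1 and N4 carry no substituent and are joined to each other by a double bond. Next to C3 stands C9, which bears a methyl group. Next to C2 stands C6, which bears a benzene ring, and that benzene ring has an acetyl group para to C6. C9 and C6 are joined by a double bond.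

How big is the ring that holds the two nitrogens? Count it as drawn: six members, four carbons and two nitrogens.

And the products? One is dinitrogen; the other is an open-chain diene with a terminal methylene group at each end.

Which bonds change? C3-N1 breaks, and C2-N4 breaks. N4-N1 rises to a triple bond. C3-C9 rises to a double bond. C6-C2 rises to a double bond. C9-C6 drops to a single bond.

The structures are the gas-phase ones throughout, and a solvent model is laid on them in single-point calculations; the barriers told here are electronic energies, all at B3LYP-D3(BJ)/def2-SVP; barriers are heights above the reactant at its lowest located minimum. The barrier of this step is 11.6 kcal/mol in the gas phase, 12.8 kcal/mol in a conductor-like polarizable continuum model of toluene, and the shift is +1.2 kcal/mol. With 345 steps of this class counted, the shift of the barrier has +1.0 kcal/mol as its median and +0.5 kcal/mol to +1.2 kcal/mol as the span of eight in ten; this step belongs to those counted and lies at the upper edge of that span. With a further step of the class in view, the barrier in the conductor-like model of toluene is estimated as the one in the gas phase plus 1.0 kcal/mol, in most cases within 0.5 kcal/mol (so far does the span reach from its median); the margin is as wide as the shift scatters in the class and says nothing of a model's accuracy. Worked through for this step, 11.6 kcal/mol plus 1.0 kcal/mol equals 12.6 kcal/mol; the calculation in the conductor-like model of toluene gives 12.8 kcal/mol, and that leaves 0.2 kcal/mol, inside the margin; the barrier in the gas phase, left as it is, lies 1.2 kcal/mol from the value computed in the conductor-like model of toluene.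

How often such an estimate holds was counted on some computed cases of the class; for further cases it may hold less often.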